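Acetyl member: `CC(=O)[N-:4]/[N+:8](C)=[N:1]/C.C1CC1[CH:6]=[CH2:2]>>CC(=O)[N:4]1[N:8](C)[N:1](C)[CH2:2][C@@H:6]1C1CC1`

Trifluoroacetyl member: `C/[N:1]=[N+:8](\C)[N-:4]C(=O)C(F)(F)F.C1CC1[CH:6]=[CH2:2]>>C[N:1]1[N:8](C)[N:4](C(=O)C(F)(F)F)[C@H:6](C2CC2)[CH2:2]1`

Read from left to right, both reactions drawn here are of one class: each is a 1,3-dipolar cycloaddition of an azimine to an alkene.

One group differs between the two: the acetyl member has an acetyl group on N4, and the trifluoroacetyl member has a trifluoroacetyl group on N4. Swap the three hydrogens of the acetyl methyl for three fluorines and the one drawing becomes the other, except that the products are then mirror images; the hand drawn at C6 is arbitrary, as each reaction gives both enantiomers. N4 is one of the atoms that reacts, so the changed group sits directly on an atom that gains a bond, joined to it through its carbonyl carbon; the fluorines sit on the carbon beyond that carbonyl.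

Each azimine is a chain of three nitrogens, N1, N8 and N4. N1 carries a methyl group and is double-bonded to N8; N8 carries the second methyl group and the formal plus charge; N4 carries the acyl group and the formal minus charge. The other partner is identical in both members: vinylcyclopropane, with the alkene carbons C6, which bears the cyclopropyl ring, and C2, the methylene end. Two bonds form, N1-C2 and N4-C6. N1-N8 drops to a single bond and C2-C6 drops to a single bond; no bond breaks outright as drawn. Each product is a neutral, saturated five-membered ring of N4, N8, N1, C2 and C6: three adjacent nitrogens, then two carbons. Methyl groups stay on N1 and N8, the acyl group stays on N4, and the intact cyclopropyl ring sits on C6.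

A gap is called only where it is larger than 1.0 kcal/mol; the kind of energy and the medium stay the same throughout: electronic energy, in the gas phase; both levels are asked on one set of geometries, optimised at B3LYP-D3(BJ)/def2-SVP; a barrier means, for both members, the height above the separated molecules.

The barriers at B3LYP-D3(BJ)/def2-SVP are 5.4 kcal/mol for the acetyl member and 4.0 kcal/mol for the trifluoroacetyl member; the trifluoroacetyl member's is the lower by 1.4 kcal/mol.

The acetyl member's barrier stands at 12.8 kcal/mol and the trifluoroacetyl member's at 11.1 kcal/mol at ωB97M-V/def2-TZVP: the two lie 1.7 kcal/mol apart, and the trifluoroacetyl member has the lower barrier.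

The barriers move by +7.4 kcal/mol for the acetyl member and by +7.1 kcal/mol for the trifluoroacetyl member between B3LYP-D3(BJ)/def2-SVP and ωB97M-V/def2-TZVP: the gap (the trifluoroacetyl member's barrier less the acetyl member's) goes from -1.4 kcal/mol to -1.7 kcal/mol and so moves by 0.3 kcal/mol.

Over 189 counted pairs, made of 162 reactions of this class, a gap moves by 0.8 kcal/mol in the median where a barrier moves by 7.7 kcal/mol (sizes alone), and by 1.4 kcal/mol or less in eight pairs of ten; the order that is called at B3LYP-D3(BJ)/def2-SVP, in 117 pairs, stands at ωB97M-V/def2-TZVP in 91, is turned round in none and is too close to call in 26; the count holds this pair too.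

Should a further pair of this class come up, what the gap is at B3LYP-D3(BJ)/def2-SVP serves as the estimate at ωB97M-V/def2-TZVP, and 1.4 kcal/mol is what eight of ten keep within; a barrier by itself moves by 7.7 kcal/mol in the median, at least twice as far as a gap (0.8 kcal/mol); these numbers are on the change of level alone, not on how true either level is.

Worked on this pair: a move of 0.3 kcal/mol, within the 1.4 kcal/mol that eight of ten keep; and the order stands: the lower barrier is the trifluoroacetyl member's at B3LYP-D3(BJ)/def2-SVP and at ωB97M-V/def2-TZVP.

How often such an estimate holds was counted on some computed cases of the class; for further cases it may hold less often.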